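`CC(C)(C)O[C:5](=[CH2:8])[N-:9][N+:6]#[C:2]C`

One bond has to be made here, C2-C8, and we can read it straight off the step as drawn: `CC(C)(C)O[C:5](=[CH2:8])[N-:9][N+:6]#[C:2]C>>CC(C)(C)O[C:5]1=[N:9][N:6]=[C:2](C)[CH2:8]1`. No bond has to be broken outright. C5-C8 drops to a single bond, N9-C5 rises to a double bond, and C2-N6 goes from a triple bond to a double bond. As drawn, from left to right, this step is a 1,5-electrocyclisation of an N-vinyl nitrile imine.

Let us walk along the chain on the left of the board. C8 is a terminal methylene carbon, double-bonded to C5. C5 also carries the oxygen of the tert-butoxy group and is joined to N9, which bears the formal negative charge. N9 is joined to N6, which bears the formal positive charge, and N6 is triply bonded to C2, which carries a methyl group. So C2 and C8 are the two ends of one chain, with C5, N9 and N6 between them. On the right of the board, the formal charges are gone. The product has a five-membered ring of three carbons and two nitrogens. The tert-butoxy group is still on C5, the methyl group is still on C2, and C8 is now a methylene carbon in the ring, joined to both of them.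

We want to walk along the path now, and we fix our terms at the board. Throughout, unless something else is named, an energy here is an electronic energy at B3LYP-D3(BJ)/def2-SVP in the gas phase, and a barrier is counted from the minimum at the reactant end of the path. In the same way, by bond order is meant the Wiberg bond order in the IAO basis, by charge the IAO charge.

Where does the transition state lie? The transition state lies at 26% of the stretch of the path in which the bonds change. How far has the bond change come there? Judged by how far the bond change has come at the transition state, 24% (under 40% early, over 60% late), the transition state is early; the per cent of the stretch says where it lies on the way, which is another measure. The path has a single stage. How high is this transition state? The calculation gives a 13.9 kcal/mol barrier in electronic energy above the minimum at the reactant end of the path at B3LYP-D3(BJ)/def2-SVP in the gas phase. Beside it we set an 11.9 kcal/mol barrier in electronic energy above the minimum at the reactant end of the path at ωB97M-V/def2-TZVP//B3LYP-D3(BJ)/def2-SVP in the gas phase.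

Now we put our fingers on C2 and C8, the two ends of the chain. At what point of the stretch is C2-C8 half changed? C2-C8 is half changed at 47% of the stretch of the path in which the bonds change. Our next look stays on C2-C8. 51% into the stretch of the path in which the bonds change, the electronic energy at B3LYP-D3(BJ)/def2-SVP in the gas phase stands at 7.4 kcal/mol above the minimum at the reactant end of the path; C2-C8 is 2.20 Å long (bond order 0.59). We go on along the path with the same two atoms, C2 and C8. 98% into that stretch the energy stands at -29.6 kcal/mol; C2-C8 is 1.67 Å long (bond order 0.95). At 98% of that stretch the path is not yet at its end: the energy there lies 16.3 kcal/mol above the minimum at the product end of the path. For the step we have a reaction energy in electronic energy between the minima at the two ends of the path at B3LYP-D3(BJ)/def2-SVP in the gas phase that comes to -45.9 kcal/mol. This step's reaction energy is better taken from ωB97M-V/def2-TZVP, which on the same geometries gives -56.3 kcal/mol.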